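`CO[C:3]([CH:9]=[CH2:1])=[CH2:4].N#C[C:6]#[C:5]C#N`

Two new bonds have to be made: C1-C6 forms and C4-C5 forms. No bond breaks outright. Within the diene `CO[C:3]([CH:9]=[CH2:1])=[CH2:4]`, C1-C9 drops to a single bond and C3-C4 drops to a single bond, while C9-C3 rises to a double bond. In the alkyne `N#C[C:6]#[C:5]C#N`, the triple bond C6-C5 drops to a double bond. The methoxy group stands on C3, and each of C5 and C6 bears a cyano group.

What comes out of this? C1 and C4 are the two ends of the diene, and C6 and C5 are neighbours, so a ring closes, and the product is `CO[C:3]1=[CH:9][CH2:1][C:6](C#N)=[C:5](C#N)[CH2:4]1`. At the saddle point the reacting atoms form a ring of six atoms.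

At which level were the structures found? The saddle point and the minima on both sides of it were optimised at B3LYP-D3(BJ)/def2-SVP in the gas phase; every other level named below is a single point on those structures. A convention is needed for the energies: unless something else is named, an energy here is an electronic energy at B3LYP-D3(BJ)/def2-SVP in the gas phase, and a barrier is counted from the separated molecules.

How high is the barrier, and what does each of the other levels make of it? According to the calculation, the barrier in electronic energy above the separated molecules in the gas phase, always with the saddle point and the minima on both sides as optimised at B3LYP-D3(BJ)/def2-SVP, comes to 10.1 kcal/mol at B3LYP-D3(BJ)/def2-SVP, 18.6 kcal/mol at B3LYP/def2-SVP, 11.8 kcal/mol at B3LYP-D3(BJ)/def2-TZVP, 8.1 kcal/mol at PBE0-D3(BJ)/def2-SVP and 9.2 kcal/mol at PBE0-D3(BJ)/def2-TZVP.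

What does the reaction energy come to at the level of the geometries? The computed value is a reaction energy of -67.9 kcal/mol in electronic energy between the separate, relaxed molecules of the two sides at B3LYP-D3(BJ)/def2-SVP in the gas phase. What is it with the other basis set? There the result is a reaction energy of -62.6 kcal/mol in electronic energy between the separate, relaxed molecules of the two sides at B3LYP-D3(BJ)/def2-TZVP//B3LYP-D3(BJ)/def2-SVP in the gas phase.

What is the part of the dispersion term in the barrier? Here, at B3LYP-D3(BJ)/def2-SVP, in electronic energy, the D3(BJ) dispersion term lowers the barrier, counted from the separated molecules, by 8.5 kcal/mol.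

How does each remaining level stand against the level of the geometries? For the other basis set, set against B3LYP-D3(BJ)/def2-SVP, B3LYP-D3(BJ)/def2-TZVP//B3LYP-D3(BJ)/def2-SVP raises the barrier, counted from the separated molecules, by 1.7 kcal/mol, both in electronic energy in the gas phase. For the other functional in the same basis set, set against B3LYP-D3(BJ)/def2-SVP, PBE0-D3(BJ)/def2-SVP//B3LYP-D3(BJ)/def2-SVP lowers the barrier, counted from the separated molecules, by 2.1 kcal/mol, both in electronic energy in the gas phase. With both exchanged, set against B3LYP-D3(BJ)/def2-SVP, PBE0-D3(BJ)/def2-TZVP//B3LYP-D3(BJ)/def2-SVP moves the barrier, counted from the separated molecules, by 1.0 kcal/mol, which counts as about the same, both in electronic energy in the gas phase.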